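The bonds to make and break are read by their atom labels off this drawing: `FC(F)(F)[C:4]([CH:8]=[CH2:3])=[CH2:2].N#C/[CH:7]=[CH:9]/Cl>>N#C[C@H:7]1[CH2:2][C:4](C(F)(F)F)=[CH:8][CH2:3][C@@H:9]1Cl`. The step drawn here, read from left to right, is a Diels-Alder reaction. C3-C9 and C2-C7 are the new bonds on the product side, both between carbons. No link between two atoms is gone from that side. C4-C2, C3-C8 and C9-C7 each drop to a single bond, and C8-C4 rises to a double bond. The left side holds two molecules. The first is a diene, a chain of four carbons running C2, C4, C8, C3. C2 and C3 are its methylene ends, a trifluoromethyl group stands on the inner carbon C4, and the inner carbon C8 bears one hydrogen. The second molecule is the dienophile, with C7 and C9 as its two alkene carbons. C7 carries the cyano group and one hydrogen, C9 carries a chlorine and one hydrogen, and the cyano group and the chlorine are drawn trans across the double bond. The right side holds one molecule, a six-membered carbon ring. In it C2 and C3 are ring methylene groups, and C7 and C9 are neighbouring ring carbons, each drawn with defined stereochemistry. The two levels differ in how the energy is computed, not in the structures: the geometries are those of B3LYP-D3(BJ)/def2-SVP; all energies are electronic energies in the gas phase; reaction energies are differences between the separate, relaxed molecules of the two sides. At M06-2X/def2-TZVP this step's reaction energy is -49.2 kcal/mol; at ωB97M-V/def2-TZVP it is -51.8 kcal/mol: a shift of -2.6 kcal/mol. In this class, with 4,069 steps counted, the median shift is -2.7 kcal/mol, with eight of ten between -4.1 kcal/mol and -1.8 kcal/mol; this step is among those counted and lies inside that span. As to a further step of the class, take 2.7 kcal/mol off its reaction energy at M06-2X/def2-TZVP to estimate the one at ωB97M-V/def2-TZVP, give or take 1.4 kcal/mol, as far as that span reaches from the median; such a margin covers the move from one level to the other and says nothing of the error left at the second. This step by the rule: -49.2 kcal/mol less 2.7 kcal/mol comes to -51.9 kcal/mol; at ωB97M-V/def2-TZVP the calculation gives -51.8 kcal/mol; the two values lie 0.1 kcal/mol apart, inside the margin.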